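Two bonds have to be made in `C1CC1[N+:8](=[CH2:5])[O-:1].C/[CH:9]=[CH:2]/C=O>>C[C@@H:9]1[O:1][N:8](C2CC2)[CH2:5][C@H:2]1C=O`: C5-C2 and O1-C9. No bond breaks as drawn; C5-N8 drops to a single bond and C2-C9 drops to a single bond, so each partner gives up one double bond to the new connections. One partner, `[CH2:5]=[N+:8]([O-:1])C1CC1`, is a nitrone: C5 is a methylene end doubly bonded to N8, N8 bears the cyclopropyl group and a formal positive charge, and O1, singly bonded to N8, bears a formal negative charge. The other partner, `C/[CH:9]=[CH:2]/C=O`, is an enal with a trans double bond between C9 and C2: C9 carries the methyl group and C2 carries the formyl group. The two ends of the nitrone each find one alkene carbon, O1 joining C9 and C5 joining C2. Reading around the product `C[C@@H:9]1[O:1][N:8](C2CC2)[CH2:5][C@H:2]1C=O` gives O1, N8, C5, C2 and C9, so a five-membered isoxazolidine ring closes. N8 keeps the cyclopropyl group, C2 keeps the formyl group and C9 keeps the methyl group, all three outside the ring. As drawn, O1 and N8 are neutral in the product, and C2 and C9 are now stereocentres, each bearing one hydrogen. The formyl group and the cyclopropyl ring stand unchanged on both sides of the arrow. The saddle point of this step is endo, with the enal s-cis, and there the reacting atoms form a ring of five atoms. How high is this step? No structure was relaxed in a solvent: each number there rests on single points at the gas-phase geometries and is set against the gas phase; energies are electronic, at B3LYP-D3(BJ)/def2-SVP, the barrier counted from the complex of the two partners; 0.5 kcal/mol or less counts as about the same. For this endo saddle point the calculation gives a barrier of 11.4 kcal/mol in the gas phase. Acetonitrile raises the barrier by 0.2 kcal/mol in the conductor-like model and lowers it by 0.1 kcal/mol in SMD: both count as about the same as in the gas phase. Toluene raises the barrier by 0.1 kcal/mol in the conductor-like model and raises it by 0.1 kcal/mol in SMD: both count as about the same as in the gas phase. Between the two solvents in the conductor-like model the barrier differs by 0.1 kcal/mol, which counts as about the same. By charge is meant the IAO charge. The labelled atoms are O1, N8 and the methylene carbon C5 of the nitrone and the alkene carbons C2 and C9 of the enal; at them C5-C2 and O1-C9 form, and C5-N8 and C2-C9 each drop to a single bond. At the transition state the labelled atoms bear 0.32 e less charge, signs aside, than at the reactant end of the path. Of every 100 steps computed alike whose labelled atoms bear over 0.10 e less charge, signs aside, at the transition state, acetonitrile in the conductor-like model lowers the barrier in 31, leaves it about the same in 36 and raises it in 33: this step is one of the 36 with about the same barrier; in SMD acetonitrile leaves this step's barrier about the same.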